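`C[C:5]1=[N+:4]([O-:6])CCC1.CO/[CH:9]=[CH:7]/C`

Five atoms make up the ring in which the bonds change: C5, N4 and O6 of the one partner, C7 and C9 of the other. The reaction as drawn is `C[C:5]1=[N+:4]([O-:6])CCC1.CO/[CH:9]=[CH:7]/C>>CO[C@H:9]1[O:6][N:4]2CCC[C@:5]2(C)[C@@H:7]1C`. The step drawn here, read from left to right, is a 1,3-dipolar cycloaddition of a nitrone to an alkene. In `C[C:5]1=[N+:4]([O-:6])CCC1`, C5 carries a methyl group and a double bond to N4; N4 bears a formal positive charge and O6 a formal negative charge, and C5 and N4 are members of a five-membered ring closed by three methylene carbons. In `C/[CH:7]=[CH:9]/OC`, the double bond joins C7, which carries a methyl group, to C9, which carries a methoxy group. Two bonds form, C5-C7 and O6-C9. N4 links C5 to O6 and the double bond links C7 to C9, so the two new bonds close the ring at both ends of each partner. C5-N4 drops to a single bond. C7-C9 drops to a single bond. The drawn product `CO[C@H:9]1[O:6][N:4]2CCC[C@:5]2(C)[C@@H:7]1C` holds two five-membered rings that share the bond C5-N4, and C5, C7 and C9 are stereocentres in it. The transition state of this path is endo, with the methyl group on C7 as the reference group.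

By bond order is meant the Wiberg bond order in the IAO basis, by charge the IAO charge. Energies are given in electronic energy at B3LYP-D3(BJ)/def2-SVP in the gas phase and a barrier is counted from the complex of the two partners, unless something else is named. The path runs in one stage. The pairs of atoms to look at along the path are C5 with C7 and O6 with C9, the ends of the two forming bonds: the point at 24% of the stretch of the path in which the bonds change has an electronic energy at B3LYP-D3(BJ)/def2-SVP in the gas phase of 14.6 kcal/mol above the complex of the two partners, with 2.42 Å for C5-C7 (bond order 0.15), 2.31 Å for O6-C9 (0.14). Where does the transition state lie? The transition state is reached at 46% of the stretch of the path in which the bonds change. Is this transition state early or late? Early or late is judged here by the bond orders: on average the two forming bonds have come 39% of their way at the transition state (early under 40%, late over 60%), which makes it early; the place on the way, in per cent of the stretch, is a second measure. How high is the barrier at the transition state? The calculation gives a barrier of 19.3 kcal/mol at B3LYP-D3(BJ)/def2-SVP in the gas phase, in electronic energy, above the complex of the two partners. Beside it stands a barrier of 21.6 kcal/mol at ωB97M-V/def2-TZVP//B3LYP-D3(BJ)/def2-SVP in the gas phase, in electronic energy, above the complex of the two partners.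

Beyond the transition state, C5 with C7 and O6 with C9 are again the pairs to look at: the point at 76% of the stretch of the path in which the bonds change has an electronic energy at B3LYP-D3(BJ)/def2-SVP in the gas phase of 5.3 kcal/mol above the complex of the two partners, with 1.76 Å for C5-C7 (bond order 0.82), 1.79 Å for O6-C9 (0.67). The point at 76% of that stretch is not the path's end: its energy stands 22.9 kcal/mol above the minimum at the product end of the path. The step as a whole has a reaction energy of -17.6 kcal/mol at B3LYP-D3(BJ)/def2-SVP in the gas phase, in electronic energy, between the minima at the two ends of the path.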